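Let us put the step on the board: `c1c(ccc(C[N:9](CC(N)=O)Cc2ccc([N+]([O-])=O)s2)c1)Cl.[CH3:2][Br:7]>>NC(=O)C[N@@+:9](Cc1ccc(Cl)cc1)(Cc1ccc([N+](=O)[O-])s1)[CH3:2].[Br-:7]`. We count three carbon substituents on N9, each joined through a methylene. One methylene carries the primary amide group, one carries a para-chlorophenyl ring, and one carries a thiophene ring with a nitro group on it. The chlorine and the nitro group sit on the rings and stand on no methylene carbon. C2 carries three hydrogens and Br7, and nothing else. What happens here is a substitution of halide by a tertiary amine. In the reactants N9 has three carbon neighbours; in the product it has four, and Br7 stands alone as bromide. So N9-C2 forms and C2-Br7 breaks.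

What do the drawings leave open? We want the lengths of these two bonds at the saddle point, and we need a scale for them. For that scale, we take a C2-Br7 distance of 1.94 Å at the path's reactant end and an N9-C2 distance of 1.50 Å in the path's last minimum. Next to them the calculation sets lengths of 1.92 Å for N9-C2 and 2.48 Å for C2-Br7 in the transition state.

How much bond do those two lengths stand for? To fix our terms, GFN2-xTB yielded the Wiberg bond orders and the charges. The calculation gives an N9-C2 bond order of 0.41 in the transition state and a C2-Br7 bond order of 0.52.

Now we ask which of the two partners gives electrons. The substrate has given up charge at the saddle point, and the bromomethane has taken up charge at the saddle point.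

That leaves one question on the board: how large is the barrier? Geometries and energies are those of OrbMol v2, a neural network potential. To fix our terms once more, gas-phase free energy (298 K and 1 atm, Grimme's treatment of low modes) is meant, counted from the partners' complex, unless noted. For this step the computation returns a 32.8 kcal/mol barrier. The path began from a single starting conformer. The potential imitates ωB97M-V/def2-TZVPD.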